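`O[c:6]1[n:8]o[cH:5][cH:7]1`

Which bonds between N8, C5, C6 and C7 have to be made and broken in `O[c:6]1[n:8]o[cH:5][cH:7]1>>O[C:6]1=[CH:7][C@@H:5]2O[N:8]12`? A carbon-nitrogen bond forms, an aromatic carbon-carbon bond becomes a double bond, an aromatic carbon-carbon bond becomes a single bond, an aromatic carbon-nitrogen bond becomes a single bond, an aromatic carbon-oxygen bond becomes a single bond and an aromatic nitrogen-oxygen bond becomes a single bond: this step and the other members of its class, steps that start from one molecule, taken from two public data sets and computed anew, share this pattern of bonds. Of a structure only the changing bonds, and which of them have an atom in common, decide on membership; 10 non-hydrogen atoms is the largest member's size.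

Take the reactant. What do you have in front of you? An isoxazole: a five-membered ring of C5, C7, C6, N8 and one oxygen, with that oxygen bonded to both C5 and N8. C6 stands between N8 and C7 and carries a hydroxyl group. C5 and C7 each carry one hydrogen, and N8 carries none. Does anything join the molecule or leave it? Nothing does: count the atoms on both sides and you find that reactant and product are isomers. Which bond is new? N8-C5 forms across the ring, between the two atoms that hold the ring oxygen. C5-C7 drops to a single bond, C6-N8 drops to a single bond, and C6-C7 rises to a double bond. What do you get? A bicyclic molecule: a four-membered ring of N8, C6, C7 and C5 and a three-membered ring of N8, C5 and the oxygen, the two rings sharing the N8-C5 bond. C5 is now a drawn stereocentre that keeps its hydrogen, and N8 has three single bonds, to C5, C6 and the oxygen.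

On geometries from B3LYP-D3(BJ)/def2-SVP throughout: electronic energies in the gas phase, with barriers from the minimum at the reactant end of the path. This step's barrier is 96.3 kcal/mol at B3LYP/def2-SVP and 96.8 kcal/mol at B3LYP-D3(BJ)/def2-SVP: it moves by +0.5 kcal/mol. In its class, 33 steps computed alike, the same change comes to +0.4 kcal/mol in the median and to between 0.0 kcal/mol and +0.7 kcal/mol in eight of ten: this step lies inside that span. A small median move, +0.4 kcal/mol: the allowance is what to mind; take the barrier at B3LYP/def2-SVP of a next step computed alike and add the median of its class; the barrier at B3LYP-D3(BJ)/def2-SVP should lie within 0.4 kcal/mol of that: the sum lay that near in eight of ten or more of the steps counted. With nothing added this step's barriers at B3LYP/def2-SVP and at B3LYP-D3(BJ)/def2-SVP lie 0.5 kcal/mol apart; once the median is added the distance is 0.1 kcal/mol (the sum: 96.7 kcal/mol): within the allowance. The 33 steps counted include this step.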